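On the ring of `FC(F)[CH:11]1[CH:7]=[CH:1][CH2:5][CH:4]=[CH:3]1` the difluoromethyl group stands on C11, a saturated carbon that also carries H11. Opposite it in the six-membered ring stands C5, the other saturated carbon, which carries H5 beside a second hydrogen. The two double bonds of the ring, C7-C1 and C4-C3, link these two centres on either side.

As drawn, from left to right, this step is a loss of dihydrogen from a cyclohexa-1,4-diene to an arene.

Two bonds break, C11-H11 and C5-H5, and one forms, H11-H5. The right-hand side holds `FC(F)c1ccccc1` and `[H][H]`. The difluoromethyl group takes part in none of the bonds that change.

The saddle point of this step and the minima on both sides were optimised at B3LYP-D3(BJ)/def2-SVP; every other level named here is a single-point energy on those structures. The discussion concerns this one saddle point and these four levels, and it passes no judgement on any of them. How high is the barrier at each level? How far does each number lie from the one at the level of the geometry? And what does the balance between the two sides come to?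

Unless something else is named, an energy here is an electronic energy at B3LYP-D3(BJ)/def2-SVP in the gas phase, and a barrier is counted from the reactant at its lowest located minimum. The starting figure is a 47.9 kcal/mol barrier in electronic energy above the reactant at its lowest located minimum at B3LYP-D3(BJ)/def2-SVP in the gas phase. A change of basis set alone yields a 48.5 kcal/mol barrier in electronic energy above the reactant at its lowest located minimum at B3LYP-D3(BJ)/def2-TZVP//B3LYP-D3(BJ)/def2-SVP in the gas phase. Another functional, with a basis set of its own, brings a 53.3 kcal/mol barrier in electronic energy above the reactant at its lowest located minimum at M06-2X/6-31G(d)//B3LYP-D3(BJ)/def2-SVP in the gas phase. A third functional, again with its own basis set, gives a 53.4 kcal/mol barrier in electronic energy above the reactant at its lowest located minimum at ωB97X-D/6-311+G(d,p)//B3LYP-D3(BJ)/def2-SVP in the gas phase.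

The two sides of the step come next, taken as `FC(F)C1C=CCC=C1` on the left and the two product molecules on the right. Computed with the level of the geometry, the balance is a -0.4 kcal/mol reaction energy in electronic energy between the separate, relaxed molecules of the two sides at B3LYP-D3(BJ)/def2-SVP in the gas phase. The change of basis set alone brings a -2.2 kcal/mol reaction energy in electronic energy between the separate, relaxed molecules of the two sides at B3LYP-D3(BJ)/def2-TZVP//B3LYP-D3(BJ)/def2-SVP in the gas phase. The two other functionals, in the same sequence, give a 2.4 kcal/mol reaction energy in electronic energy between the separate, relaxed molecules of the two sides at M06-2X/6-31G(d)//B3LYP-D3(BJ)/def2-SVP in the gas phase and a 3.7 kcal/mol reaction energy in electronic energy between the separate, relaxed molecules of the two sides at ωB97X-D/6-311+G(d,p)//B3LYP-D3(BJ)/def2-SVP in the gas phase.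

Last come the differences from the level of the geometry, taken in the same sequence. For the change of basis set, set against B3LYP-D3(BJ)/def2-SVP, B3LYP-D3(BJ)/def2-TZVP//B3LYP-D3(BJ)/def2-SVP moves the barrier, counted from the reactant at its lowest located minimum, by 0.6 kcal/mol, which counts as about the same, both in electronic energy in the gas phase. For the second functional, set against B3LYP-D3(BJ)/def2-SVP, M06-2X/6-31G(d)//B3LYP-D3(BJ)/def2-SVP raises the barrier, counted from the reactant at its lowest located minimum, by 5.4 kcal/mol, both in electronic energy in the gas phase. For the third, set against B3LYP-D3(BJ)/def2-SVP, ωB97X-D/6-311+G(d,p)//B3LYP-D3(BJ)/def2-SVP raises the barrier, counted from the reactant at its lowest located minimum, by 5.5 kcal/mol, both in electronic energy in the gas phase.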